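`Cl[C:3]#[N+:2][O-:6].c1coc([C:5]#[N:4])n1>>Cl[c:3]1[n:2][o:6][c:5](-c2ncco2)[n:4]1`

`C=C[C:3]#[N+:2][O-:6].c1coc([C:5]#[N:4])n1>>C=C[c:3]1[n:2][o:6][c:5](-c2ncco2)[n:4]1`

Read from left to right, both reactions drawn here are of one class: each is a 1,3-dipolar cycloaddition of a nitrile oxide to a cyano group.

The one change between the two structures is the group on C3: a chlorine atom in the chloro member, a vinyl group in the vinyl member. That group stands on the nitrile oxide, a chain of C3, N2 and O6 in which C3 is triple-bonded to N2, N2 carries a positive formal charge and O6 a negative one. The partner is the same in both members: an oxazole, a ring of five atoms, with a cyano group on the ring carbon between its oxygen and nitrogen. C5 is the carbon of that cyano group and N4 its nitrogen, joined by a triple bond. In both members C3-N4 forms and O6-C5 forms. No bond is drawn as breaking: C3-N2 and N4-C5 remain as bonds of the new ring, neither of them triple any more. The changed group sits directly on C3, an atom that gains a bond. Each product is an oxadiazole, a ring of five atoms running C3, N2, O6, C5, N4, with the formal charges gone. C5 carries the oxazole ring, and C3 keeps the chlorine in the chloro member and the vinyl group in the vinyl member.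

A gap is called only where it is larger than 1.0 kcal/mol; both members' barriers are counted from the separated molecules; the kind of energy and the level stay the same throughout: electronic energy, at B3LYP-D3(BJ)/def2-SVP; the geometries come from the gas phase for both media.

The chloro member's barrier stands at 7.5 kcal/mol and the vinyl member's at 9.1 kcal/mol in the gas phase; the gap is 1.6 kcal/mol, and the lower barrier is the chloro member's.

In a conductor-like polarizable continuum model of acetonitrile the calculation gives 10.3 kcal/mol for the chloro member and 11.8 kcal/mol for the vinyl member: the two lie 1.5 kcal/mol apart, and the chloro member has the lower barrier.

The change from the gas phase to the conductor-like model of acetonitrile moves the chloro member's barrier by +2.8 kcal/mol and the vinyl member's by +2.7 kcal/mol; taken as the vinyl member's barrier less the chloro member's, the gap is +1.6 kcal/mol in the gas phase and +1.5 kcal/mol in the conductor-like model of acetonitrile, a move of 0.1 kcal/mol.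

With 60 pairs of 45 reactions of this class counted, a gap moves by 0.2 kcal/mol in the median where a barrier moves by 4.0 kcal/mol (sizes alone), and by 0.7 kcal/mol or less in eight pairs of ten; among the 44 pairs with a called gap in the gas phase the order is the same in the conductor-like model of acetonitrile for 38, the other way round for none and too close to call for 6; this pair is one of those counted.

For a further pair of this class, the gap in the gas phase stands for the gap in the conductor-like model of acetonitrile, give or take 0.7 kcal/mol in eight cases of ten; a barrier by itself moves by 4.0 kcal/mol in the median, at least twice as far as a gap (0.2 kcal/mol); none of these numbers says how accurate the continuum model is.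

This pair's gap moves by 0.1 kcal/mol, within the allowance of 0.7 kcal/mol; and the order stands: the lower barrier is the chloro member's in the gas phase and in the conductor-like model of acetonitrile.

How often such an estimate holds was counted on some computed cases of the class; for further cases it may hold less often.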